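Bonds to make and break, read straight off `[CH:3]#[N+:7][NH-:4].CC(C)C[CH:6]=[CH2:1]>>CC(C)C[C@H:6]1[CH:3]=[N:7][NH:4][CH2:1]1`: C3-C6 and N4-C1 are the two new bonds. Neither side of the arrow shows a bond broken outright: C3-N7 drops to a double bond and C6-C1 drops to a single bond, so both partners stay whole. As drawn, from left to right, this step is a 1,3-dipolar cycloaddition of a nitrile imine to an alkene.

The three-atom partner is `[CH:3]#[N+:7][NH-:4]`, a chain running C3, N7, N4. C3 carries one hydrogen and a triple bond to N7. N7, the middle atom, bears no hydrogen and has a formal plus charge. N4 carries one hydrogen and a formal minus charge, and a single line joins it to N7 as drawn. The two formal charges cancel, and the molecule is neutral overall. Both ends of this chain bear hydrogen and no carbon substituent.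

The other partner is `CC(C)C[CH:6]=[CH2:1]`, with its double bond C6-C1 at the end of a carbon chain. C1 is a methylene end with two hydrogens. C6 carries one hydrogen and the side chain: a methylene linked to a carbon that bears two methyl groups. None of the bonds in that side chain changes.

The pairing as drawn puts C3 on C6, the alkene carbon with the side chain, and N4 on C1, the methylene end.

What is new in `CC(C)C[C@H:6]1[CH:3]=[N:7][NH:4][CH2:1]1` is a five-membered ring of C6, C3, N7, N4 and C1, with no formal charges. C3 keeps its hydrogen, N4 keeps its hydrogen, C1 is now a ring methylene, and C6 is a ring carbon and a stereocentre, drawn as one configuration, with its hydrogen and side chain.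

Both barriers count from the separated molecules, at B3LYP-D3(BJ)/def2-SVP in the gas phase, with geometries and harmonic frequencies of that level; in this class two molecules meet at the saddle point. Added here is the change in zero-point energy, the energy that a molecule's vibrations keep even at absolute zero. This reaction's barrier: 6.0 kcal/mol in electronic energy, 7.4 kcal/mol with zero-point energy; the correction is +1.4 kcal/mol. 176 reactions of the class are counted: their median correction is +1.4 kcal/mol, and four of five run from +0.8 kcal/mol to +1.6 kcal/mol. What to try on a further reaction of the class: add 1.4 kcal/mol, allow a margin of 0.6 kcal/mol; at least four cases in five stayed inside that. Here: 6.0 kcal/mol plus 1.4 kcal/mol makes 7.4 kcal/mol, against 7.4 kcal/mol computed: 0.0 kcal/mol apart, inside the margin.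

How often such an estimate holds was counted on some computed cases of the class; for further cases it may hold less often.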